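Groups on the reacting atoms, straight off the drawing `FC(F)(F)[C:6]1=[CH:9][CH2:5][N:7]=[N:2][C@@H:8]1c1ccccc1>>FC(F)(F)/[C:6]([CH:9]=[CH2:5])=[CH:8]/c1ccccc1.[N:7]#[N:2]`: a trifluoromethyl group sits on C6, and a phenyl group sits on the neighbouring ring carbon C8. C8 also carries one hydrogen and is the stereocentre of the reactant. C5 is a plain methylene with two hydrogens, and C9 carries one hydrogen. The reactant itself is a six-membered ring of four carbons and two adjacent nitrogens, with one double bond between two of the carbons and another between the nitrogens. N7 is tied to C5 and N2 to C8, and those are the two links that go: C5-N7 breaks and C8-N2 breaks, which opens the ring and sends the two nitrogens off as dinitrogen. Note to self: N2-N7 rises to a triple bond in that free molecule. On the carbon side the double bonds shift along the chain: C5-C9 rises to a double bond, C6-C8 rises to a double bond, and C9-C6 drops to a single bond. The other product is an open-chain diene: C5 is now a terminal methylene carbon with no nitrogen on it, C8 a double-bonded carbon with no nitrogen on it, and the stereocentre at C8 is gone.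

This reaction's class has a card (the numbers of one class's reactions, counted together), which rests on 42 reactions of our own computing; each is, as drawn, a retro-Diels-Alder loss of dinitrogen from a 3,6-dihydropyridazine to a diene; these reactions all start from a 3,6-dihydropyridazine with groups beside nitrogen and on the double bond; for each the path counted is the one that forms the new stereogenic double bond in the (E) form. At ωB97M-V/def2-TZVP//B3LYP-D3(BJ)/def2-SVP in the gas phase, all energies are electronic; a barrier counts from the minimum at the reactant end of the path. From 9.9 kcal/mol to 16.7 kcal/mol run the middle eight tenths of the card's barriers; the median of all is 12.5 kcal/mol. With each member left out in turn, the median of the others misses its barrier by 2.3 kcal/mol on the mean and comes within two kcal/mol for 45% of them. For this reaction, left out of the count, the card says 12.3 kcal/mol. For this reaction the calculation gives a barrier of 13.0 kcal/mol. The range of eight in ten of the card's barriers has this one inside it. At 0.7 kcal/mol too low, the estimate's miss is smaller than the card's mean error of 2.3 kcal/mol. Of the two breaking bonds the card counts, in each reaction, the shorter and the longer; at the saddle point, the card has the shorter breaking bond (C5-N7 here) between 1.66 Å and 1.85 Å in eight of ten reactions and estimates 1.77 Å; calculated: 1.76 Å; the card has the longer breaking bond (C8-N2 here) between 1.85 Å and 1.96 Å in eight of ten reactions and estimates 1.89 Å; calculated: 1.94 Å.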